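How high is the barrier of this step, and how much does that number depend on the level of theory?

Let us begin with the bonds to be made and broken, and for that we need the reaction as drawn: `CO[C:6]1=[C:5](c2ncco2)[CH2:9][O:7][C:3](=O)[CH2:2]1>>CO[C:6]([C:5](c1ncco1)=[CH2:9])=[CH2:2].O=[C:3]=[O:7]`. Two bonds of the ring break: C2-C3 breaks, and C9-O7 breaks. Three bonds rise in order: C2-C6 rises to a double bond, C5-C9 rises to a double bond, and O7-C3 rises to a double bond. C6-C5 drops to a single bond. Now look at where these atoms sit. The ring as drawn has six atoms: C6, C5, C9, O7, C3 and C2. C6 carries the methoxy group, and C5 carries the oxazole ring. C3 leaves with O7 and its carbonyl oxygen as carbon dioxide, while C2 and C9 become the two methylene ends of the diene.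

As drawn, from left to right, this step is a retro-hetero-Diels-Alder loss of carbon dioxide from a 3,6-dihydro-2-pyranone to a diene.

The saddle point and the minima on both sides were optimised at B3LYP-D3(BJ)/def2-SVP, and each other level is a single-point energy on those geometries. Two questions are open. What does going to another level do to the barrier? And what does the barrier come to at each level? Unless something else is named, an energy here is an electronic energy at B3LYP-D3(BJ)/def2-SVP in the gas phase, and a barrier is counted from the reactant at its lowest located minimum.

Begin with the level that keeps the basis set of the geometries and exchanges the functional: in electronic energy in the gas phase, the change from B3LYP-D3(BJ)/def2-SVP to PBE0-D3(BJ)/def2-SVP//B3LYP-D3(BJ)/def2-SVP raises the barrier, counted from the reactant at its lowest located minimum, by 5.1 kcal/mol. Take next the level that exchanges the basis set as well: in electronic energy in the gas phase, the change from B3LYP-D3(BJ)/def2-SVP to PBE0-D3(BJ)/def2-TZVP//B3LYP-D3(BJ)/def2-SVP raises the barrier, counted from the reactant at its lowest located minimum, by 2.4 kcal/mol.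

For the barriers themselves, on the geometries optimised at B3LYP-D3(BJ)/def2-SVP, the saddle point's and those of the minima on both sides, the barrier in electronic energy above the reactant at its lowest located minimum in the gas phase comes to 33.4 kcal/mol at B3LYP-D3(BJ)/def2-SVP, 38.5 kcal/mol at PBE0-D3(BJ)/def2-SVP and 35.8 kcal/mol at PBE0-D3(BJ)/def2-TZVP.

Now the two sides of the reaction, products against reactant. The calculation arrives at a 1.9 kcal/mol reaction energy in electronic energy between the separate, relaxed molecules of the two sides at B3LYP-D3(BJ)/def2-SVP in the gas phase. Beside it stands a 9.0 kcal/mol reaction energy in electronic energy between the separate, relaxed molecules of the two sides at PBE0-D3(BJ)/def2-SVP//B3LYP-D3(BJ)/def2-SVP in the gas phase. The third value is a 4.8 kcal/mol reaction energy in electronic energy between the separate, relaxed molecules of the two sides at PBE0-D3(BJ)/def2-TZVP//B3LYP-D3(BJ)/def2-SVP in the gas phase.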